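`C/C=[C:9](\N)[C:3]#[N:6]`

The reacting carbon C9 of the nitrile `C/C=[C:9](\N)[C:3]#[N:6]` carries an amino group and, through C3, a cyano group, and its double bond joins it to a carbon that bears a methyl group and one hydrogen; the isomer reached in this step is `C/C=[C:9](\N)[N+:6]#[C-:3]`. A carbon-nitrogen bond forms and a carbon-carbon bond breaks: this step and the other members of its class, steps that start from one molecule, taken from two public data sets and computed anew, share this pattern of bonds. Of a structure only the changing bonds, and which of them have an atom in common, decide on membership; 10 non-hydrogen atoms is the largest member's size. The reactant is an open-chain molecule of six non-hydrogen atoms, with no ring, and as drawn the methyl and amino groups stand on the same side of the carbon-carbon double bond. C9 carries no hydrogen, and the nitrogen of the amino group stands directly on it. C3 has two neighbours, C9 and N6, and N6 ends the cyano group, joined to C3 by a triple bond. Neither C3 nor N6 carries a formal charge in the reactant. C9 is the atom common to the two changing bonds: C9-C3 breaks and C9-N6 forms. In the product C9 bears an isocyano group through N6, which now has a formal positive charge and two neighbours, C9 and C3, while C3 is the terminal atom, with a formal negative charge and N6 as its one neighbour. Barriers from the minimum at the reactant end of the path, in electronic energy, in the gas phase, on geometries optimised at B3LYP-D3(BJ)/def2-SVP. From B3LYP-D3(BJ)/def2-SVP to ωB97M-V/def2-TZVP this step's barrier goes from 56.2 kcal/mol to 51.9 kcal/mol: by -4.3 kcal/mol. The class's own record, 297 steps computed alike: a median move of -1.9 kcal/mol, eight of ten from -5.2 kcal/mol to +5.7 kcal/mol: this step lies inside that span. A median move of -1.9 kcal/mol is less than the scatter around it: the allowance counts for more than the median; the barrier at ωB97M-V/def2-TZVP of a next step computed alike is estimated by its barrier at B3LYP-D3(BJ)/def2-SVP with the class's median added, give or take 7.6 kcal/mol: the sum lay that near in eight of ten or more of the steps counted. 4.3 kcal/mol is this step's miss with nothing added, 2.4 kcal/mol its miss with the median added (56.2 kcal/mol gives 54.3 kcal/mol, against 51.9 kcal/mol at ωB97M-V/def2-TZVP); the second is within the allowance. The 297 steps counted include this step.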